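Five atoms make up the ring in which the bonds change at the saddle point of this step: `N#CC[N:2]=[N+:1]=[N-:5].COC(=O)[CH:6]=[CH2:3]>>COC(=O)[C@@H:6]1[N:2](CC#N)[N:1]=[N:5][CH2:3]1`. Three of them are the nitrogen chain of the azide `N#CCN=[N+]=[N-]`, and two are the alkene carbons of the acrylate `C=CC(=O)OC`.

Start at the azide. N2 is the nitrogen that carries the cyanomethyl group, N1 is the middle nitrogen with the formal plus charge, and N5 is the bare end with the formal minus charge. On the alkene, C6 carries the methyl ester and one hydrogen, and C3 is the plain methylene end of the double bond.

The two ends of the azide can meet the two alkene carbons in two ways round. The product as drawn settles which: `COC(=O)[C@H:6]1[CH2:3][N:5]=[N:1][N:2]1CC#N` has N2 on C6 and N5 on C3. So the nitrogen with the substituent ends up on the carbon with the ester, and the bare end of the azide goes to the methylene.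

Now count the bonds. Two bonds form: N2-C6 and N5-C3. N2-N1 drops to a single bond and C6-C3 drops to a single bond, all in the same step. N1-N5 is drawn double on both sides of the arrow. Read round the product, the ring runs C6, N2, N1, N5, C3 and back to C6: five atoms, with one nitrogen-nitrogen double bond in it.

The cyanomethyl group stays on N2 and the ester stays on C6, and the cyano group and the ester carbonyl are drawn the same on both sides. C6 is a stereocentre as drawn, with one hydrogen, the ester, N2 and C3 around it. At the transition state the ester carbonyl is s-trans to the reacting C6-C3 double bond. What I want to know about this step is how high the barrier stands.

No structure was relaxed in a solvent: each number there rests on single points at the gas-phase geometries and is set against the gas phase; energies are electronic, at B3LYP-D3(BJ)/def2-SVP, the barrier counted from the complex of the two partners; 0.5 kcal/mol or less counts as about the same. The calculation gives this step a barrier of 16.4 kcal/mol in the gas phase. The conductor-like model lowers the barrier by 0.2 kcal/mol in acetonitrile and lowers it by 0.1 kcal/mol in toluene: both count as about the same as in the gas phase. SMD lowers the barrier by 0.9 kcal/mol in acetonitrile and lowers it by 0.9 kcal/mol in toluene. The two continuum models part most for toluene: SMD gives a barrier 0.8 kcal/mol lower than the conductor-like model. The charges are IAO charges. The labelled atoms are N2, N1 and N5 of the azide and C6 and C3 of the alkene; at them N2-C6 and N5-C3 form, and N2-N1 and C6-C3 each drop to a single bond. At the transition state the labelled atoms bear 0.26 e less charge, signs aside, than at the reactant end of the path. Of every 100 steps computed alike whose labelled atoms bear over 0.10 e less charge, signs aside, at the transition state, acetonitrile in the conductor-like model lowers the barrier in 31, leaves it about the same in 36 and raises it in 33: this step is one of the 36 with about the same barrier; in SMD acetonitrile lowers this step's barrier.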